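The forecaster in this case could see the two reacting structures and the list of bonds that change, and it could see no number from the calculation. Of the two molecules, partner A is `O=[C:6]=[CH:9]Cl`, which bears C6 and C9, and partner B is `CC(C)OC[CH:1]=[O:4]`, which bears C1 and O4. Partner A carries a chlorine on C9, and C6 is the central carbon of its cumulated chain. Partner B is an aldehyde with its carbonyl between C1 and O4, and an isopropoxymethyl side chain stands on C1. Two new bonds must form, C9-C1 and C6-O4, and C9-C6 and C1-O4 each drop to a single bond. The product as drawn holds a four-membered ring.

The forecaster reasoned that the central carbon C6 would be the electrophilic site and that O4 would be the nucleophilic end of the carbonyl. It reasoned that the carbon-oxygen bond should therefore lead and that the carbon-carbon bond should trail. C9 was thought to swing onto C1 only as partner A twisted. The forecaster judged that the weakly nucleophilic carbonyl oxygen would push the barrier up and that the chlorine on C9 would bring it down by making partner A more electrophilic. The transition state should then show C6-O4 short and C9-C1 still long. The forecaster concluded from the average of the two forming bonds that the transition state would be central.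

The calculation takes up these questions one at a time. For what comes next, energies are given in enthalpy at ωB97M-V/def2-TZVP//B3LYP-D3(BJ)/def2-SVP in the gas phase, unless something else is named, and a barrier is counted from the separated molecules. From the separated partners to the product, the path runs in one stage. Across the whole step the calculation has a reaction energy of -35.9 kcal/mol in enthalpy between the separate, relaxed molecules of the two sides at ωB97M-V/def2-TZVP//B3LYP-D3(BJ)/def2-SVP in the gas phase. The saddle point can be divided into the cost of deforming each partner and the interaction between them. The 32.1 kcal/mol of electronic energy to distort partner A, the 7.0 kcal/mol of electronic energy to distort partner B and the electronic interaction energy of -22.0 kcal/mol between them add up to the barrier of 17.1 kcal/mol in electronic energy above the separated molecules at B3LYP-D3(BJ)/def2-SVP in the gas phase. Set side by side, the electronic distortion energy of partner B at B3LYP-D3(BJ)/def2-SVP in the gas phase, 7.0 kcal/mol, is smaller than that of partner A, 32.1 kcal/mol. Back in enthalpy, the step shows a barrier in enthalpy above the separated molecules at ωB97M-V/def2-TZVP//B3LYP-D3(BJ)/def2-SVP in the gas phase that comes to 24.0 kcal/mol. The blind forecast of 26.0 kcal/mol for the barrier in enthalpy above the separated molecules at ωB97M-V/def2-TZVP//B3LYP-D3(BJ)/def2-SVP in the gas phase came out 2.0 kcal/mol too high, which counts as a hit.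

The geometry comes next. For the carbon-carbon bond, the path gives C9-C1 measuring 1.54 Å at the product end of the path. The optimised structure has C9-C1 measuring 2.51 Å at the transition state. The forecast of 2.30 Å for C9-C1 came out 0.21 Å too short. On the carbon-oxygen side stands C6-O4 measuring 1.37 Å at the product end of the path. The same optimised structure has C6-O4 measuring 1.55 Å at the transition state. The forecast of 1.85 Å for C6-O4 came out 0.30 Å too long.

How far the bonds have come needs a scale of its own, and by bond order is meant the Wiberg bond order in the IAO basis, by charge the IAO charge, at B3LYP-D3(BJ)/def2-SVP. Between the partners, charge has moved: partner A has taken up 0.17 e of charge at the transition state, and partner B has given up 0.17 e of charge at the transition state. The two bonds being made carry a C9-C1 bond order of 0.30 at the transition state and a C6-O4 bond order of 0.66. The other two bonds of the step show a C9-C6 bond order of 1.31 and a C1-O4 bond order of 1.35. C9-C1 stands at 31% of its change in bond order, and C6-O4 stands at 63% of its change in bond order. Along the path C6-O4 changes before C9-C1. On average the two forming bonds stand at 47% of their change in bond order at the transition state. The blind forecast that the transition state would be central holds: the transition state is central.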